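The forecaster thought of separated charge on seeing `[NH2+:9]([C@@:1](OC(C)(C)C)([O-:7])Oc1ccccc1)[C@@H]1C[C@@H]1/C=C\c1ccccc1.[nH:11]1cccc[c:10]1=[O:8]>>[OH:7][C@@:1](OC(C)(C)C)(Oc1ccccc1)[NH:9][C@@H]1C[C@@H]1/C=C\c1ccccc1.[OH:8][c:10]1cccc[n:11]1`. It reasoned that the charge separation across C1 would be costly. In kind, the step is a proton relay via 2-pyridone which converts a zwitterionic tetrahedral adduct into the neutral one.

What can be read off the drawing? In the substrate, O7 and N9 are both bonded to C1; O7 bears the negative charge and N9 the positive one. In the pyridone, H11 sits on N11 and O8 is bonded to C10. Two bonds must form, O7-H11 and H9-O8, and two must break, N9-H9 and N11-H11. Three things have to be known: one height and two lengths.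

How high should the barrier be? The forecaster reasoned that removing the charge separation should release much energy. That release should pay for the less favourable hydroxypyridine tautomer. The forecaster expected an early barrier from so strong a release. The forecaster pictured a tightly bound pair of reactants with both protons pulled toward their acceptors. It assumed that zero-point and thermal corrections would shrink the barrier further.

Which proton should have moved further at the saddle point? The forecaster judged O7 to be the strongest base present and the N11-H11 bond to be fairly acidic. It reasoned that O8 would become a good base only once the ring gained anionic character. N11-H11 should therefore be clearly stretched. N9-H9 should be less stretched but should exceed a normal length for that bond.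

What stands behind the values that come next? OrbMol v2 (a neural network potential) gave both energies and geometries. Gas-phase free energy (low modes treated after Grimme, 298 K, 1 atm) is meant, counted from the path's first minimum, unless noted; at the start of the path the molecules lie together as a single complex.

How high, then, is the step? The calculation arrives at a barrier that comes to 1.5 kcal/mol. The blind guess of 3.0 kcal/mol for the barrier proved 1.5 kcal/mol too high. A single initial conformer underlies the barrier.

What does the step yield as a whole? The calculation reports a reaction energy that comes to -2.7 kcal/mol between the path's two minima, the products lying together as one complex.

Next comes the geometry, beginning with the bonds that form. The saddle point has O7-H11 at 1.37 Å in the transition state and an H9-O8 distance of 1.18 Å at the saddle. Which of the two contacts is the tighter one? H9-O8 in the transition structure, 1.18 Å, is shorter than O7-H11, 1.37 Å. The products have O7-H11 of length 1.00 Å at the product end and an H9-O8 distance of 0.99 Å at the end of the path.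

How much bond does each distance carry? The Wiberg bond orders are those of GFN2-xTB. The forming pair shows O7-H11 with a bond order of 0.27 at the saddle and H9-O8 with a bond order of 0.47. The breaking pair shows N9-H9 with a bond order of 0.39 and N11-H11 with a bond order of 0.61. Beside the protons, the computation returns C1-O7 with a bond order of 1.18 and O8-C10 with a bond order of 1.31.

What remains are the lengths of the two breaking bonds. At N9, the reactant has N9-H9 measuring 1.05 Å at the path's reactant end, and the saddle point has an N9-H9 distance of 1.33 Å at the saddle. The guess of 1.18 Å for N9-H9 came out 0.15 Å too short. At N11, the reactant has N11-H11 measuring 1.04 Å at the path's start, and the saddle point has N11-H11 at 1.14 Å at the saddle. The forecast of 1.30 Å for N11-H11 ended up 0.16 Å too long. The potential stands in for ωB97M-V with def2-TZVPD. The energy of the saddle point was lowered by three tenths of a kcal/mol, a correction fitted to DFT on similar steps.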